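What barrier belongs to the step `COC(=O)c1cc[c:5]([O:6]/[CH:8]=[N:2]/C)nc1>>COC(=O)c1cc[c:5]([N:2](C)[CH:8]=[O:6])nc1`, where does this step stand among the steps of its class, and what allowance does that give for a next step of the class? C5 is a carbon of a six-membered pyridine ring: the ring nitrogen is its direct neighbour, and the methyl ester group sits on the ring carbon across the ring from it. C5 also bears O6, and through O6 the rest of the side chain. The step drawn here, read from left to right, is a Chapman rearrangement.

The reactant is an imidate. O6 links C5 to C8, C8 bears one hydrogen and a double bond to N2, and N2 bears a methyl group. C5 and N2 are the two ends of the chain C5, O6, C8, N2, three bonds apart in the reactant. One molecule stands on each side of the arrow, the two are isomers, and neither carries a formal charge. All the changes lie within this chain. The bond C5-N2 forms and the bond C5-O6 breaks. O6-C8 rises to a double bond, and C8-N2 drops to a single bond. The product is a formamide: C5 now bears N2, N2 holds the methyl group and C8, and C8 holds its hydrogen and O6 as a carbonyl oxygen. The pyridine ring and the methyl ester group are the same on both sides of the arrow.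

Electronic energies in the gas phase, barriers from the reactant at its lowest located minimum; both levels on geometries from B3LYP-D3(BJ)/def2-SVP. From B3LYP-D3(BJ)/def2-SVP to ωB97M-V/def2-TZVP this step's barrier goes from 37.4 kcal/mol to 36.7 kcal/mol: by -0.7 kcal/mol. The class's own record, 102 steps computed alike: a median move of +0.3 kcal/mol, eight of ten from -0.8 kcal/mol to +1.2 kcal/mol: this step lies inside that span. The class's median move, +0.3 kcal/mol, is small: what counts on a next step of this class computed alike is the allowance: the barrier at B3LYP-D3(BJ)/def2-SVP with the median added came within 1.1 kcal/mol of the barrier at ωB97M-V/def2-TZVP in eight of ten or more of these steps. For this step the sum is 37.7 kcal/mol and the barrier at ωB97M-V/def2-TZVP 36.7 kcal/mol: 1.0 kcal/mol apart, within the allowance.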